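`C[C:7]#[N+:2][O-:6].c1coc([CH:9]=[O:4])n1>>C[C:7]1=[N:2][O:6][C@@H:9](c2ncco2)[O:4]1`

`[CH:7]#[N+:2][O-:6].c1coc([CH:9]=[O:4])n1>>c1coc([C@H:9]2[O:6][N:2]=[CH:7][O:4]2)n1`

Taken from left to right as drawn, each of the two reactions is a 1,3-dipolar cycloaddition of a nitrile oxide to a carbonyl group.

The aldehyde partner is the same in the methyl member and the hydrogen member: an oxazole ring carrying the formyl carbon C9, which is double-bonded to O4. On the left-hand side of each reaction this aldehyde stands beside a separate nitrile oxide, an open chain of three atoms with C7 triply bonded to N2, a formal plus charge on N2 and a formal minus charge on O6. On the right-hand side of each reaction stands a single neutral molecule with a new ring of five atoms, running C7, N2, O6, C9, O4 and closing back on C7. Two new bonds make that ring, in both members alike: C7-O4 forms and O6-C9 forms. O4-C9 drops to a single bond, and C7-N2, triple on the left-hand side, is double on the right-hand side. The formal charges on N2 and O6 are gone.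

The one group that is changed sits on C7: a methyl group in the methyl member, a hydrogen atom in the hydrogen member. C7 is itself an atom whose bonds change. On the left-hand side the group stands on the carbon end of the nitrile oxide, and on the right-hand side on the ring carbon between N2 and O4.

The four numbers rest on the structures optimised in the gas phase; for both members the reaction energy is taken between the separate, relaxed molecules of the two sides, right-hand side less left-hand side; the reaction energies compared are electronic ones, from the single level B3LYP-D3(BJ)/def2-SVP; reaction energies are ranked with their signs, the more negative being the lower, and not ranked at 1.0 kcal/mol or less apart.

The methyl member's reaction energy in the gas phase amounts to -30.8 kcal/mol, the hydrogen member's to -28.9 kcal/mol; the methyl member's reaction energy is the lower of the two, by 1.9 kcal/mol.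

In a conductor-like polarizable continuum model of acetonitrile the methyl member shows a reaction energy of -27.9 kcal/mol, the hydrogen member one of -26.6 kcal/mol; the two differ by 1.3 kcal/mol, with the methyl member the lower.

The difference, the hydrogen member's reaction energy less the methyl member's, is what a formal exchange would cost or give: the hydrogen member's reaction forwards together with the methyl member's backwards.

Between the gas phase and the conductor-like model of acetonitrile the shifts in reaction energy are +2.9 kcal/mol for the methyl member, +2.3 kcal/mol for the hydrogen member; the difference was +1.9 kcal/mol and becomes +1.3 kcal/mol: a change of 0.6 kcal/mol.

From 42 reactions of this class 42 pairs were formed and counted: signs aside, the median is 2.7 kcal/mol for a reaction energy's shift and 0.4 kcal/mol for a difference's change, and 0.7 kcal/mol bounds the change in eight pairs out of ten; for the 40 pairs that can be ranked in the gas phase, the ranking in the conductor-like model of acetonitrile is the same in 37, reversed in none and too close to call in 3; the pairs counted for the class include this pair.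

On a further pair from this class, take the difference in the conductor-like model of acetonitrile to be its value in the gas phase: within 0.7 kcal/mol of that value eight times out of ten; the ranking is kept in 37 of 40 ranked pairs; single reaction energies are shifted at least twice as much, 2.7 kcal/mol against 0.4 kcal/mol in the median; whether the continuum model is right in itself, these counts do not say.

This pair: a change of 0.6 kcal/mol in the difference, within the 0.7 kcal/mol that covers eight pairs in ten; the methyl member stays the lower member, in the gas phase and in the conductor-like model of acetonitrile.

How often such an estimate holds was counted on some computed cases of the class; for further cases it may hold less often.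

The gas-phase reaction energies are better taken from ωB97M-V/def2-TZVP, which on the same geometries gives -39.6 kcal/mol for the methyl member and -37.1 kcal/mol for the hydrogen member.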